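Make-and-break list for `C[NH:9][C@@H:2](C)[C:4](C)(C)[O:8]N>>C[NH:9][C:4](C)(C)[C@@H:2](C)[O:8]N`: C4-N9 and C2-O8 form, C4-O8 and C2-N9 break. The class of this step gathers steps that start from one molecule, drawn from two public data sets and recomputed alike, in each of which, as here, a carbon-nitrogen bond forms, a carbon-oxygen bond forms, a carbon-nitrogen bond breaks and a carbon-oxygen bond breaks. The sorting looks at the changing bonds and at which of them share an atom, at nothing beyond in the molecule; the members hold up to 10 non-hydrogen atoms. The reactant is an open chain built on two saturated carbons, C2 and C4, bonded to each other. C2 is a stereocentre: it carries one hydrogen, one methyl group and N9. N9 is the nitrogen of a methylamino group and bears one methyl and one hydrogen. C4 has no hydrogen: it carries two methyl groups and O8 besides C2. O8 is the oxygen of an aminooxy group, and its second neighbour is a terminal amino nitrogen with no label. N9 and O8 stand on neighbouring carbons, three bonds apart along the chain through C2 and C4. No formal charges are drawn. In the product the new C4-N9 bond puts the methylamino group on the carbon with two methyl groups, and the new C2-O8 bond puts the aminooxy group on the carbon with the hydrogen and the lone methyl. At the saddle point the reacting atoms C2, N9, C4 and O8 form a ring of four atoms. Gas phase, electronic energies, barriers from the minimum at the reactant end of the path; the geometries come from B3LYP-D3(BJ)/def2-SVP. Between M06-2X/def2-TZVP and ωB97M-V/def2-TZVP this step's barrier moves by -0.7 kcal/mol: from 75.1 kcal/mol to 74.4 kcal/mol. Eight of ten of the 107 steps of its class computed alike show a move between -3.6 kcal/mol and -0.8 kcal/mol, with a median of -2.1 kcal/mol: this step lies over the upper end of that span. In eight of ten or more of these steps the class's median, added to the barrier at M06-2X/def2-TZVP, gave the barrier at ωB97M-V/def2-TZVP to within 1.5 kcal/mol: on a next step of the class computed alike allow for that much. If nothing is added, this step's barrier at M06-2X/def2-TZVP is 0.7 kcal/mol off the one at ωB97M-V/def2-TZVP; once the median is added the distance is 1.4 kcal/mol (the sum: 73.0 kcal/mol): within the allowance; for this one step adding the median widens the miss; that allowance is the span's longer side from the median: a step can lie beyond the end nearer the median and within the allowance. This step is one of the 107 steps counted.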